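`CC(C)/[CH:6]=[S+:5]/[O-:2].C[C:9](C)=[CH:8]C=O`

What does replacing the formyl group on C8 by a difluoromethyl group do to the barrier and to the transition state of this ring closure? The two reactions share one partner, `CC(C)/[CH:6]=[S+:5]/[O-:2]`, and differ in the other: `C[C:9](C)=[CH:8]C=O` in the formyl member, `C[C:9](C)=[CH:8]C(F)F` in the difluoromethyl member. In both, C6 bonds to C8 and O2 bonds to C9, so a five-membered ring closes through C6, S5, O2, C9 and C8. Two bonds form, C6-C8 and O2-C9, while C8-C9 and C6-S5 each drop to a single bond. The varied group sits directly on C8, an atom that gains a bond in this step, and C9 is its neighbour. Everything else in the two reactions is identical. How high is each barrier? Does the new bond at C8 respond to the change, does the new bond at C9, or do both? How evenly do the two bonds change in each member?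

For the energies, energies are given in electronic energy at ωB97M-V/def2-TZVP//B3LYP-D3(BJ)/def2-SVP in the gas phase, unless something else is named, and a barrier is counted from the separated molecules. In this pair, going from the formyl member to the difluoromethyl member raises the barrier in electronic energy above the separated molecules at ωB97M-V/def2-TZVP//B3LYP-D3(BJ)/def2-SVP in the gas phase by 2.3 kcal/mol, from 13.8 kcal/mol to 16.1 kcal/mol.

Now the transition state of each member. The group stands on C8. The next bond to ask about is C6-C8. What length does it have in each member? C6-C8 at the transition state of the formyl member, 2.30 Å, is longer than that bond at the transition state of the difluoromethyl member, 2.25 Å. Then comes C9, the neighbour of C8, where the other new bond closes. How long is O2-C9? O2-C9 at the transition state of the difluoromethyl member, 2.24 Å, is longer than that bond at the transition state of the formyl member, 2.06 Å.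

Progress can also be traced by bond order: bond orders are Wiberg bond orders in the IAO basis, at B3LYP-D3(BJ)/def2-SVP. How much of their change have the two forming bonds made? The mean share of their change in bond order that the two forming bonds have made at the transition state of the formyl member, 35%, and that at the transition state of the difluoromethyl member, 33%, are about the same. Within the formyl member, O2-C9 and C6-C8 are about equally far along at the transition state of the formyl member. How evenly do the two bonds change? The synchronicity at the transition state of the formyl member, 0.94, is larger than that at the transition state of the difluoromethyl member, 0.86. As for the position of the saddle point along the path, the transition state is early in both members.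

Where does the step end? Each reaction finishes at its ring, and the reaction energy in electronic energy between the separate, relaxed molecules of the two sides at ωB97M-V/def2-TZVP//B3LYP-D3(BJ)/def2-SVP in the gas phase for the difluoromethyl member, -39.5 kcal/mol, is lower than that for the formyl member, -35.7 kcal/mol. A second pair of barriers belongs beside these: the barrier in electronic energy above the separated molecules at B3LYP-D3(BJ)/def2-SVP in the gas phase for the formyl member, 3.5 kcal/mol, and that for the difluoromethyl member, 4.1 kcal/mol, are about the same.

Does the O2-C9 distance at the transition state go along with the barrier here?

In this pair the lower barrier in electronic energy above the separated molecules at ωB97M-V/def2-TZVP//B3LYP-D3(BJ)/def2-SVP in the gas phase goes with the shorter O2-C9 distance at the transition state.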